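The forecaster's first thought was that a six-membered ring holding a carbon-carbon double bond and a nitrogen-nitrogen double bond should shed nitrogen in one concerted move. The ring is `CC(=O)O[C:8]1=[CH:5][CH2:9][N:7]=[N:3][CH2:2]1`. C8 carries the ester group and is double-bonded to C5, C5 is joined to the methylene C9, and C9 is joined to N7. N7 is double-bonded to N3, N3 is joined to the methylene C2, and C2 closes the ring back to C8. Two bonds must break, C9-N7 and C2-N3, and the products are `[N:7]#[N:3]` and the diene `[CH2:9]=[CH:5][C:8](=[CH2:2])OC(C)=O`. On the way, C9-C5 and C8-C2 rise to double bonds, N3-N7 rises to a triple bond, and C5-C8 drops to a single bond.

The forecaster reasoned that losing so stable a small molecule would make the step strongly downhill. It concluded that the transition state should be early, with both carbon-nitrogen bonds short of their full stretch and the new double bonds only starting to form. The forecaster judged that the ester oxygen on C8 would be a weak donor into the growing diene. It expected this to favour the C8-C2 side slightly, so C2-N3 should be the longer of the two breaking bonds, though only by a small margin. The forecaster argued that the departing nitrogen was so strongly bound that this loss should come easier than a cycloreversion expelling an alkene.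

Now to the structure on the pass. The saddle point for this step has a single imaginary frequency of 535i cm-1. Along one side of the ring the calculation has C9-N7 at 1.50 Å at the reactant end of the path, then C9-N7 at 1.83 Å at the transition state. The forecast of 2.12 Å for C9-N7 was 0.29 Å too long. On the other side the path has C2-N3 at 1.50 Å at the reactant end of the path, then C2-N3 at 1.84 Å at the transition state. The forecast of 2.18 Å for C2-N3 was 0.34 Å too long.

How far have the bonds gone at this point? The bond orders are of Wiberg's kind, in the IAO basis and the charges are IAO charges, at B3LYP-D3(BJ)/def2-SVP. The two breaking bonds show a bond order of 0.59 for C9-N7 at the transition state and a bond order of 0.58 for C2-N3. The carbon chain shows a bond order of 1.29 for C9-C5, a bond order of 1.26 for C8-C2 and a bond order of 1.52 for C5-C8. Between the nitrogens the saddle point has a bond order of 2.36 for N3-N7. On average the two breaking bonds stand at 39% of their change in bond order. The blind forecast that the transition state would be early holds: the transition state is early.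

A chemist would next ask how evenly the ring opens. At the transition state, C2-N3 and C9-N7 are about equally far along, and the structure has a synchronicity of 1.00 at the transition state. Along the path C9-N7 and C2-N3 change together, and the path has a single stage. Of the stretching of the two breaking bonds in the imaginary mode, C9-N7 makes up 52%. The nitrogen atoms can be followed by their charges: N3 carries -0.10 e on N3 at the reactant end of the path and then -0.06 e on N3 at the transition state, and N7 carries -0.09 e on N7 at the reactant end of the path and then -0.06 e on N7 at the transition state.

That leaves the energies. Unless something else is named, an energy here is a free energy (low modes after Grimme, 1 M) at B3LYP-D3(BJ)/def2-TZVP on geometries from B3LYP-D3(BJ)/def2-SVP in the gas phase, and a barrier is counted from the reactant at its lowest located minimum. For the whole step the calculation gives a reaction energy of -49.9 kcal/mol in free energy (low modes after Grimme, 1 M) between the separate, relaxed molecules of the two sides at B3LYP-D3(BJ)/def2-TZVP//B3LYP-D3(BJ)/def2-SVP in the gas phase. Two continuum treatments come next. Going from the gas phase to the SMD (solvation model based on density) continuum model of acetonitrile at B3LYP-D3(BJ)/def2-SVP, in electronic energy, raises the barrier, counted from the reactant at its lowest located minimum, by 2.4 kcal/mol. Going from the gas phase to the SMD (solvation model based on density) continuum model of toluene at B3LYP-D3(BJ)/def2-SVP, in electronic energy, raises the barrier, counted from the reactant at its lowest located minimum, by 1.5 kcal/mol. The climb itself is the last number to look at. With the saddle point and the minima on both sides kept as optimised at B3LYP-D3(BJ)/def2-SVP, the barrier in free energy (low modes after Grimme, 1 M) above the reactant at its lowest located minimum in the gas phase comes to 8.4 kcal/mol at B3LYP-D3(BJ)/def2-SVP, 7.4 kcal/mol at B3LYP/6-31G(d), 7.5 kcal/mol at B3LYP-D3(BJ)/6-31G(d), 11.9 kcal/mol at ωB97X-D/6-311+G(d,p) and 6.5 kcal/mol at B3LYP-D3(BJ)/def2-TZVP. The blind forecast of 29.0 kcal/mol for the barrier in free energy (low modes after Grimme, 1 M) above the reactant at its lowest located minimum at B3LYP-D3(BJ)/def2-TZVP//B3LYP-D3(BJ)/def2-SVP in the gas phase was 22.5 kcal/mol too high.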